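`c1ccc(/[N:4]=[CH:2]/[O:8][c:6]2ccccc2)cc1`

Two bonds to track, C6-N4 and C6-O8, in `c1ccc(/[N:4]=[CH:2]/[O:8][c:6]2ccccc2)cc1>>c1ccc([N:4]([CH:2]=[O:8])[c:6]2ccccc2)cc1`. The step drawn here, read from left to right, is a Chapman rearrangement.

Left side: an imidate. C2 carries one hydrogen, a double bond to N4 and a single bond to O8. N4 has a phenyl ring as its other neighbour. O8 links C2 to a second phenyl ring through C6, and that ring bears no substituent besides O8. Neither structure has a formal charge anywhere in the drawing.

Right side: a formamide, an isomer of the imidate. N4 is bonded to three carbons: C2, C6 and the ring carbon of its original phenyl group. O8 is bonded to C2 alone, and C2 with its hydrogen and O8 makes up a formyl group on nitrogen.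

Now the changes. O8 and N4 are the two ends of a three-atom chain with C2 in the middle. C6 passes from one end of that chain to the other: C6-O8 breaks and C6-N4 forms. C6 is a ring carbon on both sides, with two ring neighbours plus O8 on the left, two ring neighbours plus N4 on the right. Inside the chain, C2-N4 drops to a single bond. O8-C2 rises to a double bond.

All barriers rest on electronic energies from B3LYP-D3(BJ)/def2-SVP; a barrier is counted from the reactant at its lowest located minimum; the structures are the gas-phase ones throughout, and a solvent model is laid on them in single-point calculations. This step has a barrier of 44.6 kcal/mol in the gas phase and one of 42.4 kcal/mol in a conductor-like polarizable continuum model of acetonitrile: the change of medium shifts the barrier by -2.2 kcal/mol. Looking at all 151 counted steps of this class, the median shift of the barrier is -2.1 kcal/mol; eight of ten lie between -3.5 kcal/mol and -1.1 kcal/mol; this step, itself counted, lies within that span. Should a further step of the class come up, the barrier in the conductor-like model of acetonitrile is estimated as the one in the gas phase less 2.1 kcal/mol; the margin that goes with the estimate is 1.4 kcal/mol, the farthest that the span runs from its median; that margin is on the change of medium alone; with 1.4 kcal/mol of margin on 2.1 kcal/mol, eight cases of ten share the sign of the shift, while its size runs from -3.5 kcal/mol to -1.1 kcal/mol. Taking this step as the case, 44.6 kcal/mol less 2.1 kcal/mol is 42.5 kcal/mol, and the calculation in the conductor-like model of acetonitrile has 42.4 kcal/mol, a distance of 0.1 kcal/mol, inside the margin; without the 2.1 kcal/mol of the rule the gap is 2.2 kcal/mol.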